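`C[Si:5](C)(C)[C@@H:3]1[CH:7]=[CH:4][CH:1]=[C:8]1c1ccco1`

The question is what exchanging the 2-furyl group on C8 for a trifluoroacetyl group does to the barrier of the step `C[Si:5](C)(C)[C@@H:3]1[CH:7]=[CH:4][CH:1]=[C:8]1c1ccco1>>C[Si:5](C)(C)[C@:8]1(c2ccco2)[CH:3]=[CH:7][CH:4]=[CH:1]1`, and to its transition state. In `C[Si:5](C)(C)[C@@H:3]1[CH:7]=[CH:4][CH:1]=[C:8]1c1ccco1` the trimethylsilyl group, with Si5 at its centre, sits on C3, and C3 is bonded to C8, which carries the 2-furyl group. In `C[Si:5](C)(C)[C@H:3]1[CH:7]=[CH:4][CH:1]=[C:8]1C(=O)C(F)(F)F` the trifluoroacetyl group stands in that place on C8, and nothing else differs. Both reactants have a five-membered ring with two drawn double bonds. In the step, Si5-C8 forms and Si5-C3 breaks, while C3-C7 and C4-C1 rise to double bonds and C7-C4 and C8-C1 drop to single bonds. The varied group sits directly on an atom that gains a bond, next to C3, the atom that loses one.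

The forecaster pictured a transition state in which silicon would carry positive charge, while the ring would carry negative charge. It reasoned that the trifluoroacetyl group would drain this charge from the ring. The 2-furyl group was expected to lose part of its conjugation with the diene as C8 turned tetrahedral, and to offer no charge stabilisation in exchange. The forecaster concluded that the trifluoroacetyl member would have the lower barrier, and that a definite gap would separate the two.

What follows is electronic energy at ωB97M-V/def2-TZVP on geometries from B3LYP-D3(BJ)/def2-SVP in the gas phase wherever nothing else is named, with each barrier counted from the reactant at its lowest located minimum. The blind forecast that the trifluoroacetyl member would have the lower barrier holds: the barrier in electronic energy above the reactant at its lowest located minimum at ωB97M-V/def2-TZVP//B3LYP-D3(BJ)/def2-SVP in the gas phase for the trifluoroacetyl member, 14.2 kcal/mol, is lower than that for the 2-furyl member, 15.4 kcal/mol. The blind forecast of 3.0 kcal/mol for the gap by which the trifluoroacetyl member would lie below the other, both barriers taken in electronic energy above the reactant at its lowest located minimum at ωB97M-V/def2-TZVP//B3LYP-D3(BJ)/def2-SVP in the gas phase, came out 1.8 kcal/mol too large, which counts as a hit. As a single difference, the barrier in electronic energy above the reactant at its lowest located minimum at ωB97M-V/def2-TZVP//B3LYP-D3(BJ)/def2-SVP in the gas phase of the trifluoroacetyl member lies 1.2 kcal/mol below that of the 2-furyl member.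

Next come the two transition states. The bond to ask about is Si5-C8, at the carbon that holds the varied group, and then Si5-C3. By bond order is meant the Wiberg bond order in the IAO basis, by charge the IAO charge, at B3LYP-D3(BJ)/def2-SVP. The two members are about the same in the share of its change in bond order that Si5-C8 has made, the share of its change in bond order that Si5-C3 has made and the charge on C3, all at the transition state. The transition state is central in both members. The calculation places 1.14 e on Si5 at the transition state of the 2-furyl member, beside 1.16 e on Si5 at the transition state of the trifluoroacetyl member. On the varied carbon itself, the charge on C8 at the transition state of the 2-furyl member, -0.11 e, is more positive than that at the transition state of the trifluoroacetyl member, -0.16 e.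

At the end of the step, the reaction energy in electronic energy between the separate, relaxed molecules of the two sides at ωB97M-V/def2-TZVP//B3LYP-D3(BJ)/def2-SVP in the gas phase for the 2-furyl member, 5.3 kcal/mol, and that for the trifluoroacetyl member, 4.7 kcal/mol, are about the same. Last, for the geometry calculation itself, the barrier in electronic energy above the reactant at its lowest located minimum at B3LYP-D3(BJ)/def2-SVP in the gas phase for the 2-furyl member, 17.4 kcal/mol, is higher than that for the trifluoroacetyl member, 16.3 kcal/mol.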